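`CCC(=O)[C:2]1=[C:4](C(=O)OC)[C@@H:8]2O[C@H:1]1[CH:3]=[CH:9]2`

Reading the drawing first: a propanoyl group sits on C2 and a methyl ester group on C4, with each carbonyl carbon attached directly to that ring atom: `CCC(=O)[C:2]1=[C:4](C(=O)OC)[C@@H:8]2O[C@H:1]1[CH:3]=[CH:9]2>>CCC(=O)[c:2]1[c:4](C(=O)OC)[cH:8]o[cH:1]1.[CH:9]#[CH:3]`.

The step drawn here, read from left to right, is a retro-Diels-Alder loss of an alkyne from a 7-oxanorbornadiene to a furan.

Note to self, get the skeleton straight. The reactant is a bicycle. Six carbons make the carbocycle, going round as C1, C2, C4, C8, C9, C3. One oxygen bridges C1 and C8. That gives two five-membered rings sharing the oxygen and both bridgeheads: one runs through C2 and C4, the other through C3 and C9.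

C1 and C8 are the bridgeheads. Each carries one hydrogen and no other substituent. C3 and C9 also carry one hydrogen each, and they share the unsubstituted double bond, C3-C9. C2 and C4 share the other double bond, C4-C2, and it bears both carbonyl groups, one at each end. The two bridgeheads are different atoms: C1 is next to the carbon with the propanoyl group, C8 next to the carbon with the ester.

Now the changes. Two bonds break, C8-C9 and C1-C3, each joining a bridgehead to a carbon of the unsubstituted double bond. The pair C3 and C9 leaves as acetylene: C3-C9 rises to a triple bond, and each carbon keeps its one hydrogen. In the ring that stays, C8-C4 rises to a double bond, C2-C1 rises to a double bond, and C4-C2 drops to a single bond. Neither carbonyl group appears among the bonds that change, and neither does the oxygen bridge.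

The new furan ring is the five-membered ring through C2 and C4, with its oxygen between the two hydrogen-bearing carbons C1 and C8, and the propanoyl and ester groups on neighbouring carbons.

B3LYP-D3(BJ)/def2-SVP for energies, geometries and harmonic frequencies alike, an ideal gas at 298.15 K and 1 atm; in this class one molecule passes through the saddle point, and barriers count from the reactant at its lowest located minimum. A Gibbs free energy of activation adds to the electronic barrier the changes in zero-point energy, thermal enthalpy and, times minus the temperature, entropy. A correction of -3.2 kcal/mol leads from 37.5 kcal/mol in electronic energy to 34.3 kcal/mol in free energy. The entropy term alone comes to -0.7 kcal/mol: a single molecule keeps its translation and nearly all its rotation on the way to the saddle point. Over 196 counted reactions of the class: a median of -3.8 kcal/mol, -4.4 kcal/mol to -3.0 kcal/mol for four in five; here it lies inside that range. A margin of 0.8 kcal/mol around the electronic barrier less 3.8 kcal/mol took in at least four in five of these reactions: keep it for a further reaction. 37.5 kcal/mol less 3.8 kcal/mol leaves 33.7 kcal/mol; computed: 34.3 kcal/mol; the gap, 0.6 kcal/mol, lies inside the margin.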